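`[NH:6]([C:5]([c:1]1c(Cl)ccc([N+](=O)[O-])c1)=[O:3])[c:4]1c(C)c(-c2sc3ccccc3n2)ccc1`

A benzothiazole is joined, through the carbon between its nitrogen and sulfur, to a benzene ring. The neighbouring carbon of that ring bears a methyl group, and the carbon beyond it, C4, bears the amide nitrogen N6. The carbonyl carbon C5 links N6 to a further benzene ring at C1, and this ring has a chlorine on the carbon next to C1 and a nitro group opposite the chlorine.

`[NH:6]([C:5]([c:1]1c(Cl)ccc([N+](=O)[O-])c1)=[O:3])[c:4]1c(C)c(-c2sc3ccccc3n2)ccc1`

The moving part is C5-N6. The step is a rotation around the bond from carbon to nitrogen in an N-aryl amide. C5 carries O3 and C1 beside this axis, while N6 carries H6 and C4. Both geometries and energies were taken from a neural network potential named OrbMol v2. The calculation traced the turn from the drawn form over a saddle point to its counterpart.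

The forecaster saw the structures, the kind of step and a remark on the starting form, with no number to hand. C5-N6 was read as a partial double bond, with the lone pair of N6 feeding the carbonyl, and the motion was taken to lead from the usual arrangement, the aryl ring syn to O3, toward the less favoured cis form. At the saddle, the reasoning ran, that lone pair would lie roughly in the carbonyl plane, resonance would be lost and N6 would pyramidalise. The aryl on nitrogen was judged to lower the barrier by competing for the lone pair, although the ortho methyl, by twisting that ring partly out of the amide plane, reduced the competition a little and gave the ring some relief at the saddle. On the acyl side, the forecaster reasoned that the electron-withdrawing ring made C5 hungrier for the lone pair and stiffened the bond, while the ortho chlorine kept that ring turned away from the carbonyl, unable to donate. A weak contact between H6 and the chlorine was thought to steady the start and to be lost on rotation. With nothing around the molecule in the gas phase to favour the polar ground state, the forecaster settled on a moderate barrier and an axis stretched almost to a single bond at the saddle.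

The side of O3 is held by C4 at the outset and by H6 at the finish. The torsion O3-C5-N6-H6 passes from about 175° through 70° at the top to about 5°. The dihedral angle O3-C5-N6-C4 reads -62° at the top, against about 0° at the outset and about -175° at the finish. At the top both groups on N6 lean toward O3, one on each face of the carbonyl plane. The total of the bond angles around N6 reads about 340° at the top, against 360° at the outset and 360° at the finish. C5-N6 is 1.36 Å at the outset, 1.44 Å at the top and 1.36 Å at the finish. For the axis at the transition state the guess, 1.44 Å, equals what was computed. At the outset C5-O3 is 1.21 Å, at the top 1.20 Å, at the finish 1.21 Å. The group joined through C4-N6 turns as well, and the group joined through C5-C1 turns as well. OrbMol v2 stands in for ωB97M-V in def2-TZVPD. C5-C1 is 1.50 Å at the top, against 1.51 Å at the outset and 1.51 Å at the finish. Barriers start from the first minimum, in gas-phase electronic energy. The turn from the outset meets a barrier of 14.9 kcal/mol. A single starting conformer lies behind the barrier. End minus start comes to -0.6 kcal/mol, and the two count as level. Only one of the two ways over the top was computed. The guess for the barrier, 18.0 kcal/mol, came out 3.1 kcal/mol too high.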